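A: The step is `CC(=O)O[C@@H:2]1[C:1](=O)[CH:6]=[C:3]1C>>CC(=O)O/[CH:2]=[C:3](\C)[CH:6]=[C:1]=O`. The reactant is a four-membered ring. C2 carries the acetoxy group and a hydrogen, C3 carries the methyl group, C1 is the ketone carbon, and C6 carries a hydrogen and stands between C1 and C3.

B: Which bonds change on the way across?

A: C1-C2 breaks, and the ring is open. C3-C2 rises to a double bond, C1-C6 rises to a double bond, and C6-C3 drops to a single bond. The step drawn here, read from left to right, is an electrocyclic ring opening of a cyclobutenone to a vinylketene.

B: Where was the geometry found?

A: The saddle point and the minima on both sides were optimised at B3LYP-D3(BJ)/def2-SVP, in gas phase. Every other level here is a single point on those geometries.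

B: Then two questions are open. How high is the saddle point at the geometry's own level, and how far does the number differ from level to level?

A: Energies are given in electronic energy at B3LYP-D3(BJ)/def2-SVP in the gas phase, unless something else is named, and a barrier is counted from the reactant at its lowest located minimum. For this step the calculation finds a barrier of 22.8 kcal/mol in electronic energy above the reactant at its lowest located minimum at B3LYP-D3(BJ)/def2-SVP in the gas phase.

B: Now the other levels, on these same structures, one at a time.

A: The saddle point carries a barrier of 22.2 kcal/mol in electronic energy above the reactant at its lowest located minimum at B3LYP/def2-SVP//B3LYP-D3(BJ)/def2-SVP in the gas phase. On the other basis set comes a barrier of 23.5 kcal/mol in electronic energy above the reactant at its lowest located minimum at B3LYP-D3(BJ)/6-31G(d)//B3LYP-D3(BJ)/def2-SVP in the gas phase.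

B: And the remaining functionals?

A: The next level has a barrier of 25.2 kcal/mol in electronic energy above the reactant at its lowest located minimum at PBE0-D3(BJ)/def2-SVP//B3LYP-D3(BJ)/def2-SVP in the gas phase. Then comes a barrier of 27.7 kcal/mol in electronic energy above the reactant at its lowest located minimum at ωB97X-D/def2-SVP//B3LYP-D3(BJ)/def2-SVP in the gas phase. The row closes with a barrier of 27.1 kcal/mol in electronic energy above the reactant at its lowest located minimum at M06-2X/6-31G(d)//B3LYP-D3(BJ)/def2-SVP in the gas phase.

B: What about the two sides of the step, in the same order?

A: The step carries a -3.4 kcal/mol reaction energy in electronic energy between the separate, relaxed molecules of the two sides at B3LYP-D3(BJ)/def2-SVP in the gas phase. Next stands a -4.0 kcal/mol reaction energy in electronic energy between the separate, relaxed molecules of the two sides at B3LYP/def2-SVP//B3LYP-D3(BJ)/def2-SVP in the gas phase. Then there is a -1.3 kcal/mol reaction energy in electronic energy between the separate, relaxed molecules of the two sides at B3LYP-D3(BJ)/6-31G(d)//B3LYP-D3(BJ)/def2-SVP in the gas phase. The calculation continues with a 0.9 kcal/mol reaction energy in electronic energy between the separate, relaxed molecules of the two sides at PBE0-D3(BJ)/def2-SVP//B3LYP-D3(BJ)/def2-SVP in the gas phase. After that comes a 1.5 kcal/mol reaction energy in electronic energy between the separate, relaxed molecules of the two sides at ωB97X-D/def2-SVP//B3LYP-D3(BJ)/def2-SVP in the gas phase. The row closes with a 0.0 kcal/mol reaction energy in electronic energy between the separate, relaxed molecules of the two sides at M06-2X/6-31G(d)//B3LYP-D3(BJ)/def2-SVP in the gas phase.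

B: Back to the barrier, now set against the geometry's own level. What does the dispersion term do?

A: At B3LYP-D3(BJ)/def2-SVP, in electronic energy, the D3(BJ) dispersion term moves the barrier, counted from the reactant at its lowest located minimum, by 0.5 kcal/mol, which counts as about the same.

B: And each other level, in the order you took them?

A: In electronic energy in the gas phase, the change from B3LYP-D3(BJ)/def2-SVP to B3LYP-D3(BJ)/6-31G(d)//B3LYP-D3(BJ)/def2-SVP moves the barrier, counted from the reactant at its lowest located minimum, by 0.7 kcal/mol, which counts as about the same. Next, in electronic energy in the gas phase, the change from B3LYP-D3(BJ)/def2-SVP to PBE0-D3(BJ)/def2-SVP//B3LYP-D3(BJ)/def2-SVP raises the barrier, counted from the reactant at its lowest located minimum, by 2.4 kcal/mol. Then, in electronic energy in the gas phase, the change from B3LYP-D3(BJ)/def2-SVP to ωB97X-D/def2-SVP//B3LYP-D3(BJ)/def2-SVP raises the barrier, counted from the reactant at its lowest located minimum, by 4.9 kcal/mol. Finally, in electronic energy in the gas phase, the change from B3LYP-D3(BJ)/def2-SVP to M06-2X/6-31G(d)//B3LYP-D3(BJ)/def2-SVP raises the barrier, counted from the reactant at its lowest located minimum, by 4.3 kcal/mol.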